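`C/[CH:8]=[CH:4]/[CH2:7][CH2:3]/[CH:6]=[CH:1]/[N+](=O)[O-]>>C[C@@H:8]([CH:4]=[CH2:7])[C@@H:1]([N+](=O)[O-])[CH:6]=[CH2:3]`

`C/[CH:8]=[CH:4]/[CH2:7][CH2:3]/[CH:6]=[CH:1]/C(N)=O>>C[C@@H:8]([CH:4]=[CH2:7])[C@@H:1](C(N)=O)[CH:6]=[CH2:3]`

The two reactions shown share their class: either one, taken from left to right as drawn, is a Cope rearrangement.

Both the nitro member and the carbamoyl member use the same six labelled carbons, and the bond changes are the same in each. On the left-hand side stands one open chain, running C8, C4, C7, C3, C6, C1, with double bonds at C8-C4 and C6-C1, a methyl group on C8 and the varied group on C1. On the right-hand side, C8-C1 is a new bond and C7-C3 is gone. C4-C7 rises to a double bond, as does C3-C6, and C8-C4 and C6-C1 each drop to a single bond. C7 and C3 are now the methylene ends of two vinyl groups, one on C8 and one on C1. The one thing that differs between the two reactions is the group on C1: a nitro group, attached through its nitrogen, in the nitro member, and a carbamoyl group, attached through its carbonyl carbon, in the carbamoyl member. On both sides that group sits directly on C1, an atom whose bonds change: at the end of the C6-C1 double bond on the left, and at the end of C8-C1 on the right.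

In the solvent model no structure is relaxed again: reactants and products stand as optimised in the gas phase; neither the kind of energy nor the level changes: each number is an electronic reaction energy at B3LYP-D3(BJ)/def2-SVP; a difference of 1.0 kcal/mol or less is too close to call; above that, the lower reaction energy is the more negative or less positive one; right-hand side less left-hand side, taken between the reactant and the product, each at its lowest located minimum: that is either member's reaction energy.

The reaction energies in the gas phase are 3.1 kcal/mol (the nitro member) and 4.8 kcal/mol (the carbamoyl member); the nitro member's reaction energy is the lower of the two, by 1.7 kcal/mol.

The nitro member has a reaction energy of 3.6 kcal/mol in a conductor-like polarizable continuum model of acetonitrile, the carbamoyl member one of 6.6 kcal/mol: a difference of 3.0 kcal/mol, and the nitro member lies lower.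

Run the carbamoyl member's reaction forwards and the nitro member's backwards, on paper: the energy of that exchange is the carbamoyl member's reaction energy less the nitro member's.

The step from the gas phase to the conductor-like model of acetonitrile changes the reaction energy of the nitro member by +0.5 kcal/mol and that of the carbamoyl member by +1.8 kcal/mol; with its sign, the difference is +1.7 kcal/mol before and +3.0 kcal/mol after the change, 1.3 kcal/mol apart.

Within the class (218 counted pairs from 172 reactions), by size, reaction energies shift by 0.3 kcal/mol in the median and differences change by 0.3 kcal/mol; eight in ten differences change by no more than 0.7 kcal/mol; a lower member can be named in the gas phase in 157 pairs: in the conductor-like model of acetonitrile the same member is lower in 147, the other in none, and the call is too close in 10; this pair is part of that count.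

In the case of one more pair from this class, the difference in the gas phase serves as the estimate in the conductor-like model of acetonitrile, to within 0.7 kcal/mol eight times out of ten; of the 157 ranked pairs the ranking survives in 147; single reaction energies are shifted no more than differences in this class: 0.3 kcal/mol against 0.3 kcal/mol in the median; the accuracy of the continuum model is not what these counts test.

This pair's own difference changes by 1.3 kcal/mol between the two settings, outside the rule's 0.7 kcal/mol; and the nitro member keeps the lower reaction energy from the gas phase to the conductor-like model of acetonitrile.

How often such an estimate holds was counted on some computed cases of the class; for further cases it may hold less often.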